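How high is the barrier of the step `c1ccc2CCC[C@@H]([N:7](Cc3nc4cccc(CN)c4[nH]3)C)c2n1.C[CH2:1][Br:8]>>C[N@+:7](Cc1nc2cccc(CN)c2[nH]1)([C@@H]1CCCc2cccnc21)[CH2:1]C.[Br-:8]`, and how long are its two changing bonds at the transition state?

The forecaster reasoned that N7 would attack C1 from the back and that bromide would leave, so that two neutral partners would become a separated pair of ions. It argued that nothing around the two ions would carry the developing charge, and it expected this to raise the barrier. The forecaster judged that the three groups on N7 would hinder the approach to C1, and it expected the extra methyl group of the bromoethane to do the same. Those features should raise the barrier further. The forecaster reasoned that the large substrate would stabilise the emerging charges. It pictured the hydrogen on the ring nitrogen or those of the primary amine reaching the departing bromide, and it expected that contact to stabilise the leaving ion. It assumed that the two partners might hold such a contact beforehand, which would reduce that gain. The forecaster concluded that these effects would balance into a single estimate for the barrier. It reasoned that much charge would have to move before the energy turned over. The forecaster expected C1-Br8 to be strongly stretched at the saddle point for that reason. It expected N7-C1 to be fairly short, though the groups on N7 should keep it slightly longer than with a small amine.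

The change drawn is an SN2 attack on an alkyl halide by a tertiary amine. The coordinates and energies were obtained with OrbMol v2 (a neural network potential). Barriers count from the complex of the two partners, in gas-phase free energy (low modes treated after Grimme, at 298 K and 1 atm), except where stated. The calculation arrives at a barrier that comes to 34.5 kcal/mol. The blind guess of 26.0 kcal/mol for the barrier turned out 8.5 kcal/mol too low. The path was traced from a single initial conformer.

Now the two bonds of the drawn step: N7-C1 forms and C1-Br8 breaks. GFN2-xTB supplied charges and Wiberg bond orders. The saddle point structure carries a C1-Br8 bond order of 0.49 in the transition structure and an N7-C1 bond order of 0.38. Between the two reacting molecules, the substrate has given up charge at the transition state, and the bromoethane has taken up charge at the transition state. For the breaking bond, the optimised structures set C1-Br8 at 1.96 Å at the path's start beside C1-Br8 measuring 2.57 Å in the transition structure. The guess of 2.55 Å for C1-Br8 was 0.02 Å too short. For the forming bond, the corresponding pair is N7-C1 at 1.53 Å at the product end of the path and N7-C1 at 1.97 Å in the transition state. The forecast of 2.05 Å for N7-C1 was 0.08 Å too long. The potential mimics ωB97M-V/def2-TZVPD.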